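The bonds to be made and broken are read from the reaction as drawn: `CO/[CH:9]=[CH:5]/[CH:8]=[CH2:6].C[C:3](c1ccco1)=[S:2]>>CO[C@@H:9]1[CH:5]=[CH:8][CH2:6][C@@:3](C)(c2ccco2)[S:2]1`. As drawn, from left to right, this step is a hetero-Diels-Alder reaction of a diene with a thiocarbonyl compound. Two bonds form: C6-C3, from one terminus of the diene to the thiocarbonyl carbon, and C9-S2, from the other terminus to sulfur. The diene is a chain of four carbons, C9, C5, C8 and C6, with double bonds at C5-C9 and C6-C8; C9 carries a methoxy group and one hydrogen, and C6 is a methylene end. The thiocarbonyl compound has its double bond at C3-S2, and C3 also carries a methyl group and a furan ring, attached through the ring carbon next to the furan oxygen. C3-S2 drops to a single bond. C6-C8 and C5-C9 each drop to a single bond as well. C8-C5 rises to a double bond. The product is a six-membered ring of five carbons and the sulfur S2, with the methoxy group on C9 and the methyl group and the furan ring on C3. C9 and C3 are stereocentres in the product, each drawn with a defined configuration. By reaction energy is meant the difference between the separate, relaxed molecules of the two sides; electronic energies in the gas phase are used throughout; both levels are run on one set of geometries, from B3LYP-D3(BJ)/def2-SVP. At M06-2X/def2-TZVP this step's reaction energy is -28.2 kcal/mol; at ωB97M-V/def2-TZVP it is -31.5 kcal/mol: a shift of -3.3 kcal/mol. For this class (160 counted steps), the same change of level shifts the reaction energy by -2.8 kcal/mol in the median, by -4.3 kcal/mol to -1.4 kcal/mol in eight of ten; this step is among those counted and lies inside that span. For a further step in this class, take 2.8 kcal/mol off its reaction energy at M06-2X/def2-TZVP to estimate the one at ωB97M-V/def2-TZVP, with a margin of 1.5 kcal/mol, as far as that span reaches from the median; the margin is on the shift between the two levels alone, not on how accurate either level is; a margin of more than half the median (1.5 kcal/mol on 2.8 kcal/mol) leaves the sign of the shift settled in eight cases of ten and its size open between -4.3 kcal/mol and -1.4 kcal/mol: what carries over is which way, not how far. Worked on this step, -28.2 kcal/mol less 2.8 kcal/mol makes -31.0 kcal/mol, against -31.5 kcal/mol at ωB97M-V/def2-TZVP; the two values lie 0.5 kcal/mol apart, inside the margin; the rule aside, 3.3 kcal/mol separates the value at M06-2X/def2-TZVP from the value at ωB97M-V/def2-TZVP.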